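In `CC(=O)[N-:9][N+:3](C)=[CH2:8].Br[C:5]#[CH:1]>>CC(=O)[N:9]1[N:3](C)[CH2:8][CH:1]=[C:5]1Br` the bonds to be made are C8-C1 and N9-C5, and the bonds that lose order are C8-N3 and C1-C5. As drawn, from left to right, this step is a 1,3-dipolar cycloaddition of an azomethine imine to an alkyne. No bond breaks outright, and every atom of both reactants is still present in the product.

What is each reactant? The one on the left, `CC(=O)[N-:9][N+:3](C)=[CH2:8]`, is the azomethine imine, an open chain of C8, N3 and N9. C8 is a methylene end, joined by a double bond to N3. N3 carries a methyl group and the formal positive charge. N9 is joined to N3 by a single bond, carries the formal negative charge and bears an acetyl group. The one on the right, `Br[C:5]#[CH:1]`, is bromoacetylene, the alkyne: a triple bond joins C5 and C1, C5 bears the bromine atom, and C1 bears a hydrogen atom.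

Which end meets which? As drawn, C8, the methylene carbon, bonds to C1, the carbon with the hydrogen atom. N9, the nitrogen with the acetyl group, bonds to C5, the carbon with the bromine atom.

What becomes of the multiple bonds? C8-N3 drops to a single bond. C1-C5 drops from a triple bond to a double bond. The formal charges on N3 and N9 are gone in the drawn product.

What is new in the product, `CC(=O)[N:9]1[C:5](Br)=[CH:1][CH2:8][N:3]1C`? It is a neutral five-membered ring of N9, N3, C8, C1 and C5, with the bromine atom on a carbon of the ring's double bond.

Both barriers are electronic energies in the gas phase, counted from the separated molecules, on geometries from B3LYP-D3(BJ)/def2-SVP.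

This step's barrier reads 8.1 kcal/mol at B3LYP-D3(BJ)/def2-SVP and 11.1 kcal/mol at B3LYP-D3(BJ)/def2-TZVP, a move by +3.0 kcal/mol. Among the 53 steps of its class computed alike the median move is +3.3 kcal/mol; between +2.9 kcal/mol and +4.3 kcal/mol lie eight of ten: this step lies inside that span. In eight of ten or more of these steps the class's median, added to the barrier at B3LYP-D3(BJ)/def2-SVP, gave the barrier at B3LYP-D3(BJ)/def2-TZVP to within 1.0 kcal/mol: on a next step of the class computed alike allow for that much. Tried on this step: 11.4 kcal/mol expected, 11.1 kcal/mol found at B3LYP-D3(BJ)/def2-TZVP: off by 0.3 kcal/mol, inside the allowance.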